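A: When somebody asks for the barrier of this reaction, which number am I supposed to give?

B: Let us take it slowly and start with the drawing: `CC(=O)[C:2]#[N+:9][S-:6].C1CC1[C:3](C1CC1)=[O:1]>>CC(=O)[C:2]1=[N:9][S:6][O:1][C:3]1(C1CC1)C1CC1`. One partner, `CC(=O)[C:2]#[N+:9][S-:6]`, has an acetyl group on C2. C2 is triple-bonded to N9, and N9 carries S6 at the end of the chain. As drawn, N9 bears the formal positive charge and S6 the formal negative one. The other partner, `[O:1]=[C:3](C1CC1)C1CC1`, is a ketone: its carbonyl carbon C3 bears two cyclopropyl groups, and O1 is its oxygen. Two bonds form, C2-C3 and S6-O1. The product `CC(=O)[C:2]1=[N:9][S:6][O:1][C:3]1(C1CC1)C1CC1` holds a five-membered ring. In the drawing, C2-N9 goes from triple to double, and C3-O1 drops to a single bond.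

The step drawn here, read from left to right, is a 1,3-dipolar cycloaddition of a nitrile sulfide to a carbonyl group. This way round is one of two ways in which these two partners could add; calculation alone does not settle which way such partners take in an experiment.

Now to your question. A saddle point is one structure, yet a barrier is a difference between two energies. So we must ask three things. Where does the count begin? Which level supplies the energies? Which medium surrounds the molecules?

Let us fix a convention for the moment: here the level is ωB97M-V/def2-TZVP//B3LYP-D3(BJ)/def2-SVP in the gas phase, energies are told in electronic energy and a barrier is measured from the separated molecules, save where something else is named. For this saddle point the calculation gives a barrier of 19.4 kcal/mol at ωB97M-V/def2-TZVP//B3LYP-D3(BJ)/def2-SVP in the gas phase, in electronic energy, above the separated molecules.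

Now move the zero. Two partners can also sit side by side as a complex, and that minimum stands at the reactant end of the path. With that complex as the starting point, the same saddle point carries a barrier of 24.7 kcal/mol at ωB97M-V/def2-TZVP//B3LYP-D3(BJ)/def2-SVP in the gas phase, in electronic energy, above the complex of the two partners. How far apart do the two zeros lie at the level of the geometries? Counted from the complex of the two partners the barrier in electronic energy at B3LYP-D3(BJ)/def2-SVP in the gas phase is 8.5 kcal/mol higher than counted from the separated molecules. One caution: in a basis of this size each partner borrows the other's basis functions once the two are close, which lowers the complex and the transition state by a few kcal/mol against the separated molecules (basis-set superposition).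

Next, keep the structures and change only the method used for their energies. The barrier in electronic energy above the separated molecules in the gas phase, always with the saddle point and the minima on both sides as optimised at B3LYP-D3(BJ)/def2-SVP, comes to 15.1 kcal/mol at B3LYP-D3(BJ)/def2-SVP, 22.5 kcal/mol at M06-2X/def2-TZVP, 22.3 kcal/mol at ωB97X-D/def2-TZVP and 19.4 kcal/mol at ωB97M-V/def2-TZVP. Set against the level of the geometries, in electronic energy in the gas phase, the change from B3LYP-D3(BJ)/def2-SVP to M06-2X/def2-TZVP//B3LYP-D3(BJ)/def2-SVP raises the barrier, counted from the separated molecules, by 7.4 kcal/mol. The third method gives a shift of its own: in electronic energy in the gas phase, the change from B3LYP-D3(BJ)/def2-SVP to ωB97X-D/def2-TZVP//B3LYP-D3(BJ)/def2-SVP raises the barrier, counted from the separated molecules, by 7.2 kcal/mol.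

Last comes the medium, with two solvents and two continuum models for each. For the first solvent, the barrier, counted from the separated molecules, rises by 2.0 kcal/mol on the way from the gas phase into a conductor-like polarizable continuum model of toluene, at B3LYP-D3(BJ)/def2-SVP, in electronic energy. The second model of that solvent gives this: the barrier, counted from the separated molecules, rises by 3.9 kcal/mol on the way from the gas phase into the SMD (solvation model based on density) continuum model of toluene, at B3LYP-D3(BJ)/def2-SVP, in electronic energy. Now the other solvent: the barrier, counted from the separated molecules, rises by 3.8 kcal/mol on the way from the gas phase into a conductor-like polarizable continuum model of acetonitrile, at B3LYP-D3(BJ)/def2-SVP, in electronic energy. Its second model completes the set: the barrier, counted from the separated molecules, rises by 5.0 kcal/mol on the way from the gas phase into the SMD (solvation model based on density) continuum model of acetonitrile, at B3LYP-D3(BJ)/def2-SVP, in electronic energy.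

So whenever you quote a barrier, name its zero, its level and its medium along with the number.

And where does the step lead?

The path has a -5.2 kcal/mol reaction energy at B3LYP-D3(BJ)/def2-SVP in the gas phase, in electronic energy, between the minima at the two ends of the path.

The calculation also gives a -20.2 kcal/mol reaction energy at ωB97M-V/def2-TZVP//B3LYP-D3(BJ)/def2-SVP in the gas phase, in electronic energy, between the minima at the two ends of the path.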